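Question: for the ring closure `O=C(C[CH3:7])[C:1]#[N:5]>>[O-]C1=[C+:1][NH:5][CH2:7]C1`, how far does the computed barrier differ among the levels applied to the same saddle point?

Answer. Start from the drawn structures. The reactant `[CH3:7]CC(=O)[C:1]#[N:5]` is an open chain. A carbonyl carbon sits in the middle. On one side it carries the cyano group, made of C1 and N5. On the other side it carries an ethyl group whose terminal methyl carbon is C7, and H7 is a hydrogen on that carbon. The product `[O-]C1=[C+:1][NH:5][CH2:7]C1` is a five-membered ring that holds C1, N5, C7, the other carbon of the ethyl group and the former carbonyl carbon. It is drawn with a negative formal charge on the oxygen and a positive one on C1.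

Which bonds must change? C7-H7 breaks. N5-H7 forms and C7-N5 forms, so the nitrogen takes up both the hydrogen and the carbon that held it. At the saddle point C7, H7 and N5 make a three-membered ring of reacting atoms, and C1 stands outside that ring.

The saddle point and the minima on both sides of it were optimised at B3LYP-D3(BJ)/def2-SVP, and every other level is a single point on those geometries. A word on conventions comes next: unless something else is named, an energy here is an electronic energy at B3LYP-D3(BJ)/def2-SVP in the gas phase, and a barrier is counted from the minimum at the reactant end of the path.

How high is the climb, and what does leaving the geometry's own level do to it? With the dispersion term left out, in electronic energy in the gas phase, the change from B3LYP-D3(BJ)/def2-SVP to B3LYP/def2-SVP//B3LYP-D3(BJ)/def2-SVP moves the barrier, counted from the minimum at the reactant end of the path, by 0.9 kcal/mol, which counts as about the same. For the third level, in electronic energy in the gas phase, the change from B3LYP-D3(BJ)/def2-SVP to M06-2X/def2-TZVP//B3LYP-D3(BJ)/def2-SVP raises the barrier, counted from the minimum at the reactant end of the path, by 7.3 kcal/mol.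

Now the heights themselves, in the same order of levels: the barrier in electronic energy above the minimum at the reactant end of the path in the gas phase, always with the saddle point and the minima on both sides as optimised at B3LYP-D3(BJ)/def2-SVP, comes to 79.8 kcal/mol at B3LYP-D3(BJ)/def2-SVP, 80.7 kcal/mol at B3LYP/def2-SVP and 87.2 kcal/mol at M06-2X/def2-TZVP.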